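The forecaster saw the two structures, the bonds that change, the level and the medium; it saw no number of the calculation. The drawing before it was this reaction: `COC(=O)[N:6]=[N+:7]=[N-:4].C/[CH:3]=[CH:9]/C>>COC(=O)[N:6]1[N:7]=[N:4][C@H:9](C)[C@H:3]1C`. As drawn, from left to right, this step is a 1,3-dipolar cycloaddition of an azide to an alkene. Partner A is `COC(=O)[N:6]=[N+:7]=[N-:4]`, which bears N4, N6 and N7, and partner B is `C/[CH:3]=[CH:9]/C`, which bears C3 and C9. N6 bears the ester group, C3 and C9 each bear a methyl group, and N6-C3 and N4-C9 are the new bonds that close a five-membered ring.

The forecaster reasoned that the ester group would lower the empty pi orbital of partner A. It expected the main orbital interaction to run from the filled pi orbital of partner B into that empty orbital. It mistakenly assumed that the empty orbital would have its larger coefficient on N6; in an azide that orbital is larger on the terminal nitrogen, N4. The forecaster concluded that N6-C3 should be the shorter forming bond and that N4-C9 should be the longer. The forecaster pictured a central transition state with the ring only partly formed. It also guessed a definite value for the barrier in electronic energy and a definite length for each forming bond.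

The geometry of the saddle point comes next. The optimised structure has N6-C3 at 2.22 Å at the transition state. The forecast of 2.15 Å for N6-C3 turned out 0.07 Å too short, which counts as a hit. For the other forming bond the structure has N4-C9 at 2.16 Å. The forecast of 2.30 Å for N4-C9 turned out 0.14 Å too long, which counts as a hit. But the guess that N6-C3 would be the shorter forming bond does not hold: N4-C9 is the shorter at the transition state. The ring closes with N6-C3 at 1.47 Å at the product end of the path and N4-C9 at 1.49 Å.

How far have these bonds come at the saddle point? Here by bond order is meant the Wiberg bond order in the IAO basis, by charge the IAO charge, at B3LYP-D3(BJ)/def2-SVP. The pair carries a bond order of 0.27 for N6-C3 at the transition state and a bond order of 0.35 for N4-C9. N6-C3 stands at 28% of its change in bond order, and N4-C9 stands at 35% of its change in bond order. The two forming bonds have made 32% of their change in bond order on average, and the calculation adds a synchronicity of 0.89 at the transition state. The blind forecast that the transition state would be central does not hold: the saddle point is early. Along the path the bonds change in one stage. The bonds already present in the partners stand at a bond order of 1.34 for N6-N7 at the transition state, a bond order of 1.53 for C3-C9 and a bond order of 2.14 for N7-N4.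

What passes between the two molecules? Among the frontier orbitals, the gap from the HOMO of partner A to the LUMO of partner B at B3LYP-D3(BJ)/def2-SVP, 8.8 eV, is larger than the gap from the HOMO of partner B to the LUMO of partner A at B3LYP-D3(BJ)/def2-SVP, 5.1 eV. In the computed charges, partner B has given up 0.16 e of charge at the transition state, and partner A has taken up 0.16 e of charge at the transition state.

That leaves the energies, and what follows is electronic energy at ωB97M-V/def2-TZVP on geometries from B3LYP-D3(BJ)/def2-SVP in the gas phase, with each barrier counted from the separated molecules, wherever nothing else is named. Bringing the azide into its saddle-point shape costs 24.3 kcal/mol of electronic energy to distort partner A into its transition-state shape at B3LYP-D3(BJ)/def2-SVP in the gas phase. The alkene needs 6.9 kcal/mol of electronic energy to distort partner B into its transition-state shape at B3LYP-D3(BJ)/def2-SVP in the gas phase. Opposite these terms stands an electronic interaction energy of -17.9 kcal/mol between the two distorted partners at the transition state at B3LYP-D3(BJ)/def2-SVP in the gas phase. Across the whole step the calculation arrives at a -33.4 kcal/mol reaction energy at ωB97M-V/def2-TZVP//B3LYP-D3(BJ)/def2-SVP in the gas phase, in electronic energy, between the separate, relaxed molecules of the two sides. The height of the saddle point enters as a barrier of 13.4 kcal/mol at B3LYP-D3(BJ)/def2-SVP in the gas phase, in electronic energy, above the separated molecules. The second value for the same saddle point is a barrier of 20.7 kcal/mol at ωB97M-V/def2-TZVP//B3LYP-D3(BJ)/def2-SVP in the gas phase, in electronic energy, above the separated molecules. The blind forecast of 19.0 kcal/mol for the barrier in electronic energy above the separated molecules at ωB97M-V/def2-TZVP//B3LYP-D3(BJ)/def2-SVP in the gas phase turned out 1.7 kcal/mol too low, which counts as a hit.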